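The diene `Br[C:5]([CH:8]=[CH2:7])=[CH2:2]` carries its bromine on C5, an inner carbon. C5 is bonded to the terminal methylene C2 and to C8, and C8 is bonded to the other terminal methylene C7. The imine `C/[N:6]=[CH:3]/c1cccc([N+](=O)[O-])c1` has a methyl group on N6 and an aryl ring on C3, and that ring bears a nitro group.

What can the two molecules do with each other? The imine carbon and the imine nitrogen can each bond to one terminus of the diene. The product ring holds six atoms. There are two ways to pair the atoms. In the para reaction `Br[C:5]([CH:8]=[CH2:7])=[CH2:2].C/[N:6]=[CH:3]/c1cccc([N+](=O)[O-])c1>>C[N:6]1[CH2:2][C:5](Br)=[CH:8][CH2:7][C@H:3]1c1cccc([N+](=O)[O-])c1` the new bonds are C7-C3 and C2-N6. In the meta reaction `Br[C:5]([CH:8]=[CH2:7])=[CH2:2].C/[N:6]=[CH:3]/c1cccc([N+](=O)[O-])c1>>C[N:6]1[CH2:7][CH:8]=[C:5](Br)[CH2:2][C@@H:3]1c1cccc([N+](=O)[O-])c1` the new bonds are C2-C3 and C7-N6. In both, C3-N6, C2-C5 and C7-C8 drop to single bonds and C5-C8 rises to a double bond. Each pairing can run exo or endo, which gives four named paths: exo para, exo meta, endo para and endo meta. On each of them the reacting atoms form a ring of six atoms at the transition state.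

Which of these would one pick from the drawings alone? The forecaster reasoned that the nitro-bearing ring would make C3 the electrophilic end of the imine. It reasoned that the bromine on C5 would push lone-pair density onto C2. The forecaster expected that C2 would be the better nucleophile toward C3, and that both meta paths would lie below both para paths. The forecaster thought that an endo approach would give the nitro-bearing ring attractive contact with the diene. The forecaster expected that endo would lie below exo within each pair, and that the endo meta path would have the lowest barrier and the exo para path the highest.

Energies are given in electronic energy at ωB97M-V/def2-TZVP//B3LYP-D3(BJ)/def2-SVP in the gas phase and a barrier is counted from the separated molecules, unless something else is named. The blind forecast that the barriers would rise in the order the endo meta path, the exo meta path, the endo para path and the exo para path does not hold: in rising order of the barrier in electronic energy above the separated molecules at ωB97M-V/def2-TZVP//B3LYP-D3(BJ)/def2-SVP in the gas phase: the exo meta path, 21.3 kcal/mol, and the exo para path, 22.0 kcal/mol, and the endo meta path, 22.1 kcal/mol, about the same; the endo para path, 25.0 kcal/mol.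

How near do the two exo paths stand? The barrier in electronic energy above the separated molecules at ωB97M-V/def2-TZVP//B3LYP-D3(BJ)/def2-SVP in the gas phase of the exo para path and that of the exo meta path lie 0.7 kcal/mol apart, which counts as about the same. The exo meta path and the exo para path lie too close to name a winner. And the two meta paths? The barrier in electronic energy above the separated molecules at ωB97M-V/def2-TZVP//B3LYP-D3(BJ)/def2-SVP in the gas phase of the endo meta path and that of the exo meta path lie 0.8 kcal/mol apart, which counts as about the same. The endo para path remains to be placed. The barrier in electronic energy above the separated molecules at ωB97M-V/def2-TZVP//B3LYP-D3(BJ)/def2-SVP in the gas phase of the endo para path lies 3.7 kcal/mol above that of the exo meta path.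

Next come the transition states themselves. By bond order is meant the Wiberg bond order in the IAO basis, by charge the IAO charge, at B3LYP-D3(BJ)/def2-SVP. How far have the two new bonds come on each path? The transition state is early in all four paths. Take the para pairing. The optimised structure has C7-C3 at 2.74 Å and C2-N6 at 1.84 Å at the transition state of the exo para path, and at the transition state of the exo para path, C7-C3 is less advanced than C2-N6. Next comes C7-C3 at 2.50 Å and C2-N6 at 1.87 Å at the transition state of the endo para path, and at the transition state of the endo para path, C2-N6 is further along than C7-C3. Now the meta pairing. Here the calculation has C2-C3 at 2.67 Å and C7-N6 at 1.86 Å at the transition state of the exo meta path, and C7-N6 is further along than C2-C3 at the transition state of the exo meta path. Beside it stands C2-C3 at 2.71 Å and C7-N6 at 1.82 Å at the transition state of the endo meta path, and C7-N6 is further along than C2-C3 at the transition state of the endo meta path.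

What remains is the far end of each path. In the para product C2 links N6 to the bromine-bearing C5. In the meta product C2 links C3 to C5. The exo and endo paths of one pairing end in the same drawn product. In rising order of the reaction energy in electronic energy between the separate, relaxed molecules of the two sides at ωB97M-V/def2-TZVP//B3LYP-D3(BJ)/def2-SVP in the gas phase: the endo meta path, -33.6 kcal/mol, and the exo meta path, -33.6 kcal/mol, about the same; the endo para path, -32.4 kcal/mol, and the exo para path, -32.4 kcal/mol, about the same.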